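`C[SiH2:9][CH2:8]/[CH:2]=[CH:5]/c1ccc(F)cc1>>C[SiH2:9][C@H:5](c1ccc(F)cc1)[CH:2]=[CH2:8]`

`C[SiH2:9][CH2:8]/[CH:2]=[CH:5]/C1CCCC1>>C[SiH2:9][C@@H:5](C1CCCC1)[CH:2]=[CH2:8]`

Each of the two reactions drawn here, read from left to right, is a 1,3-silyl shift of an allylsilane.

What stays the same in the 4-fluorophenyl member and the cyclopentyl member is the allylsilane frame and the set of bonds that change in it. In each reactant, Si9 bears one methyl group and two hydrogens and is attached to the methylene carbon C8. C8 is attached to C2, and C2 is joined by a double bond to C5. In both reactions the Si9-C5 bond forms and the Si9-C8 bond breaks in the same step. C8-C2 rises to a double bond, and C2-C5 drops to a single bond. The one group that is changed is the substituent on C5, which is a reacting atom: the atom that receives Si9. That substituent is a 4-fluorophenyl ring in the 4-fluorophenyl member and a cyclopentyl ring in the cyclopentyl member. The phenyl ring carries its fluorine opposite the point of attachment, and the cyclopentyl ring is a saturated ring of five carbons. Each product is a terminal alkene with a methylene end at C8. In it, C5 holds Si9, the changed group, one hydrogen and C2, and it is drawn as a stereocentre.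

The zero of both barriers is the reactant at its lowest located minimum; the kind of energy and the level stay the same throughout: electronic energy, at B3LYP-D3(BJ)/def2-SVP; each structure is the one optimised in the gas phase, and the solvent model is laid on it by a single point; two barriers that lie 1.0 kcal/mol or less apart count as too close to call.

In the gas phase, the 4-fluorophenyl member has a barrier of 47.9 kcal/mol and the cyclopentyl member one of 49.9 kcal/mol, a gap of 2.0 kcal/mol with the 4-fluorophenyl member as the lower.

The barriers in a conductor-like polarizable continuum model of toluene are 47.3 kcal/mol for the 4-fluorophenyl member and 49.8 kcal/mol for the cyclopentyl member: the two lie 2.5 kcal/mol apart, and the 4-fluorophenyl member has the lower barrier.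

With the change of medium the 4-fluorophenyl member's barrier moves by -0.6 kcal/mol and the cyclopentyl member's by -0.1 kcal/mol; with its sign, as the cyclopentyl member's barrier less the 4-fluorophenyl member's, the gap reads +2.0 kcal/mol and then +2.5 kcal/mol: a move of 0.5 kcal/mol.

Over 245 counted pairs, made of 186 reactions of this class, 0.6 kcal/mol is the median size of a barrier's move and 0.2 kcal/mol that of a gap's; eight of ten gaps move by 0.5 kcal/mol or less; of the 158 pairs whose gap is called in the gas phase, the order is kept in the conductor-like model of toluene by 154, turned round by none and too close to call for 4; this pair is one of those counted.

Turning to a further pair of the class, the gap in the conductor-like model of toluene is usually found within 0.5 kcal/mol of the gap in the gas phase; against a gap's 0.2 kcal/mol, a barrier's own median move is 0.6 kcal/mol: twice as much or more; how true the continuum model is lies outside these numbers.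

Here the gap moves by 0.5 kcal/mol and so lies within the 0.5 kcal/mol that eight of ten keep; the pair's order holds: the 4-fluorophenyl member has the lower barrier in the gas phase and in the conductor-like model of toluene.

How often such an estimate holds was counted on some computed cases of the class; for further cases it may hold less often.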